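`N[C:3](O)=[O:2].C=[N:8][CH:1](C)C`

Two bonds have to be made, N8-C3 and C1-O2, and one has to be broken, C1-N8, while C3-O2 drops to a single bond, in this reaction: `N[C:3](O)=[O:2].C=[N:8][CH:1](C)C>>C=[N:8][C:3](N)(O)[O:2][CH:1](C)C`. By its class are meant the steps of two public data sets, computed anew, that share its pattern of bonds formed, broken and changed in order between the same elements.

One molecule is carbamic acid, `N[C:3](O)=[O:2]`. Its carbon C3 carries three atoms other than carbon and bears no hydrogen: the nitrogen of an amino group, the oxygen of a hydroxyl group, and the carbonyl oxygen O2, joined to C3 by a double bond. The other molecule is an imine, `C=[N:8][CH:1](C)C`. Its nitrogen N8 has two neighbours: a methylene carbon, held by a double bond, and C1, the carbon of an isopropyl group that carries one hydrogen and two methyl groups. Neither molecule has a ring as drawn, and neither carries a formal charge.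

In this step the isopropyl group passes from N8 to O2, and N8 takes up C3 as its new neighbour. Both new bonds join the two molecules. The double bond between N8 and its methylene carbon is drawn on both sides of the arrow, the amino and hydroxyl groups stay on C3, and C1 keeps its hydrogen and both methyl groups. At the saddle point the reacting atoms C1, O2, C3 and N8 form a ring of four atoms.

The product is `C=[N:8][C:3](N)(O)[O:2][CH:1](C)C`, an open chain as drawn. Its new feature is C3, which now bears four atoms other than carbon: the amino nitrogen, the hydroxyl oxygen, O2 and N8. O2 now bears the isopropyl group, and N8 stands between C3 and the methylene carbon.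

Electronic energies in the gas phase, barriers from the separated molecules; both levels on geometries from B3LYP-D3(BJ)/def2-SVP. At M06-2X/def2-TZVP this step's barrier is 82.4 kcal/mol, at ωB97M-V/def2-TZVP 79.8 kcal/mol: a move by -2.6 kcal/mol. That move has a median of -1.0 kcal/mol in its class (121 steps computed alike) and runs from -2.4 kcal/mol to -0.1 kcal/mol in eight of ten: this step lies under the lower end of that span. The barrier at M06-2X/def2-TZVP with the class's median added came within 1.4 kcal/mol of the barrier at ωB97M-V/def2-TZVP in eight of ten or more of these steps: allow for as much on a next step of the class. On this step itself 82.4 kcal/mol with the median added gives 81.4 kcal/mol, 1.6 kcal/mol from the 79.8 kcal/mol at ωB97M-V/def2-TZVP: outside that allowance; with nothing added the two barriers lie 2.6 kcal/mol apart; this step is itself among the 121 steps counted.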